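Start with the groups in `CO[C@H:1]1[C:9](=O)[CH:6]=[C:8]1c1ccc(C)cc1>>CO/[CH:1]=[C:8](/c1ccc(C)cc1)[CH:6]=[C:9]=O`: C1 bears a methoxy group and one hydrogen, C8 next to it bears a para-tolyl group, C9 is the carbonyl carbon with its oxygen, and C6 bears one hydrogen. As drawn, from left to right, this step is an electrocyclic ring opening of a cyclobutenone to a vinylketene.

What do you see in the reactant? You see a four-membered carbon ring with a carbonyl group and a double bond in it. Read round that ring and you meet C1, C9, C6 and C8, and then C1 again. C6 and C8 carry the double bond of the ring. C9 is bonded to both C1 and C6. C1 is the one saturated carbon of the ring, and it is drawn as a stereocentre. The methoxy group therefore stands on the carbon bonded to the carbonyl carbon, and the para-tolyl group stands on the alkene carbon bonded to C1.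

Which bond breaks? C9-C1 breaks, the ring bond between the carbonyl carbon and the carbon with the methoxy group. And the other three ring bonds? C9-C6 rises to a double bond. C8-C1 rises to a double bond. C6-C8 drops to a single bond. The methoxy group, the para-tolyl group and the carbonyl oxygen all stay on the carbons that bore them in the reactant.

What is new in the product? You now have an open chain with a ketene end, where C9 bears two double bonds, one to its oxygen and one to C6. At the other end of the chain, C1 is an alkene carbon bearing its methoxy group and one hydrogen.

In this class one molecule passes through the saddle point; level, geometries and harmonic frequencies: B3LYP-D3(BJ)/def2-SVP; an ideal gas, 298.15 K, 1 atm; barriers count from the reactant at its lowest located minimum. A Gibbs free energy of activation adds to the electronic barrier the changes in zero-point energy, thermal enthalpy and, times minus the temperature, entropy. A correction of -2.8 kcal/mol leads from 33.4 kcal/mol in electronic energy to 30.6 kcal/mol in free energy. One molecule keeps its translation and nearly all its rotation: the entropy term alone comes to -0.9 kcal/mol. 606 reactions of the class are counted: their median correction is -1.8 kcal/mol, and four of five run from -2.4 kcal/mol to -1.3 kcal/mol; here it lies under that range. A margin of 0.6 kcal/mol around the electronic barrier less 1.8 kcal/mol took in at least four in five of these reactions: keep it for a further reaction. 33.4 kcal/mol less 1.8 kcal/mol leaves 31.6 kcal/mol; computed: 30.6 kcal/mol; the gap, 1.0 kcal/mol, lies outside the margin.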